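Faced with `N(C(=O)c1occc1)[c:3]1[cH:6][c:7](c(N2CCC(CC)CC2)cc1)Cl.[CH3:9]>>[C:3]1([C@H:6]([C:7](Cl)=C(C=C1)N1CCC(CC1)CC)[CH3:9])NC(c1ccco1)=O`, the forecaster thought of the methyl radical as reactive and only weakly selective. The step is an attack of a small carbon radical on a ring carbon of a six-membered aromatic ring.

Labels to keep straight: C3 bears the amide nitrogen, C7 bears the chlorine, and C6 is the ring carbon between them that carries a hydrogen in the reactant. The new bond is C6-C9.

The forecaster reasoned that the unpaired electron in the adduct would spread over C3 and C7. It expected help from the amide nitrogen on C3 and smaller help from the chlorine on C7. The forecaster judged that the piperidine nitrogen would matter little for a nearly neutral radical. It expected a small but real cost from the two substituents flanking C6, especially the chlorine. The forecaster concluded that this help and this cost would roughly cancel. It expected an enthalpic barrier close to that of simple arenes. The forecaster reasoned that joining two species into one should then add a free-energy cost for lost translational and rotational entropy. It expected an early transition state. The forecaster inferred that the forming bond should be long there.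

Now for what the calculation has. For everything below, gas-phase free energy (Grimme's treatment of low modes, 298 K, 1 atm) is meant, measured from the separate molecules. Both geometries and energies were taken from a neural network potential named OrbMol v2.

For methyl addition at C6, the calculation arrives at a barrier of 17.3 kcal/mol. The blind forecast of 16.0 kcal/mol for the barrier came out 1.3 kcal/mol too low. The path was traced from one initial conformer.

On the energy of the step itself, the computed value is a reaction energy that comes to -6.8 kcal/mol between the isolated, relaxed molecules of both sides.

Geometry next. As drawn, C3-C6 and C6-C7 each drop to a single bond in the product. On one side of C6, the optimised structures show a C3-C6 distance of 1.39 Å in the path's first minimum, C3-C6 at 1.42 Å at the saddle and C3-C6 at 1.50 Å at the product end. Across C6 on the other side, the ring has C6-C7 measuring 1.38 Å at the reactant end of the path, C6-C7 at 1.40 Å in the transition structure and C6-C7 at 1.50 Å in the path's last minimum.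

For the new bond, the computed structures have a C6-C9 distance of 1.55 Å at the path's end and C6-C9 at 2.20 Å at the saddle point. The guess of 2.30 Å for C6-C9 came out 0.10 Å too long. The potential aims to copy ωB97M-V/def2-TZVPD. A correction fitted to DFT on like steps raised the energy of the separated reactants by four tenths of a kcal/mol.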